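The forecaster could see the two drawn molecules, the products, the list of bonds that change, and the level and medium of the calculation; it could see no energy, no length and no bond order. The drawn step is `[O:4]=[CH2:7].CN/[C:8](=[N:1]/[H])[CH2:6]C>>CN[C:8]#[N:1].C[CH2:6][CH2:7][OH:4]`. In the naming used below, partner A is `[H]/[N:1]=[C:8](\[CH2:6]C)NC`, which bears N1, H1, C6 and C8, and partner B is `[CH2:7]=[O:4]`, which bears O4 and C7. The structures show what must happen. C6 is the methylene carbon of the ethyl group, and it is joined to the amidine carbon C8. N1 is the imine nitrogen on C8 and carries H1. On the other molecule, C7 is doubly bonded to O4. The C7-C6 bond forms and the O4-H1 bond forms. The C6-C8 bond breaks and the H1-N1 bond breaks. What remains of the amidine is `CN[C:8]#[N:1]`, in which the bond between C8 and N1 is drawn triple, and the ethyl group ends up in `C[CH2:6][CH2:7][OH:4]`, in which the bond between C7 and O4 is drawn single. The six reacting atoms, N1, H1, O4, C7, C6 and C8, can be traced as one closed loop.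

From this the forecaster reasoned toward a barrier. It pictured one cyclic movement of electrons in which all four bonds change in the same step. The forecaster argued that the new bond from oxygen to hydrogen and the cyanamide triple bond would pay back what the broken bonds cost. Against that, it reasoned that an alkyl carbon would have to be partly bonded to its old and its new carbon neighbour at once, and it thought that the overlap in such an arrangement would be poor. The methylamino group on C8 was thought to help the developing cyanamide, and the unhindered aldehyde carbon was thought to be the easiest possible acceptor. The forecaster concluded that the barrier should nevertheless stand above that of an ordinary pericyclic hydrogen transfer. For the geometry, it expected the hydrogen to be roughly midway between its two partners, with the bond to nitrogen already stretched and the bond to oxygen expected to be the tighter of the two. The movement of C6 was expected to be the more demanding part. For the place of the transition state on the path the forecaster guessed the middle, neither reactant-like nor product-like.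

Now the calculation, beginning with the geometry. The reacting atoms form a ring of six atoms at the saddle point, and the path has a single stage. The hydrogen starts with H1-N1 measuring 1.02 Å at the reactant end of the path. The optimised saddle point has H1-N1 measuring 1.18 Å at the transition state. The forecast of 1.30 Å for H1-N1 came out 0.12 Å too long, which counts as a hit. On the oxygen side of the hydrogen the same structure shows O4-H1 measuring 1.30 Å, against O4-H1 measuring 0.97 Å at the product end of the path. As to this second distance, the blind forecast of 1.20 Å for O4-H1 at the transition state came out 0.10 Å too short, which counts as a hit. The guess that the bond to oxygen would be the tighter of the two did not hold, however: at the saddle point the hydrogen is still closer to nitrogen. The two carbon contacts of C6 come out as C7-C6 measuring 2.12 Å and C6-C8 measuring 2.22 Å.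

How far has each bond come? A convention is needed here: by bond order is meant the Wiberg bond order in the IAO basis, by charge the IAO charge, at B3LYP-D3(BJ)/def2-SVP. For the carbon that leaves the amidine, C6-C8 has covered 66% of the way to its product bond order at the transition state, and for its new bond, C7-C6 has covered 47% of the way to its product bond order. For the hydrogen, H1-N1 has covered 42% of the way to its product bond order, while O4-H1 has covered 39% of the way to its product bond order. Over the whole set, the four forming and breaking bonds have made 48% of their change in bond order on average. On the place of the saddle point along the path, the blind forecast that the transition state would be central holds: the transition state is central.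

There remains the energy. The convention is this: barriers are counted from the separated molecules; unless something else is named they are given in electronic energy, in the gas phase, at M06-2X/def2-TZVP//B3LYP-D3(BJ)/def2-SVP. The two sides of the equation are separated by a 0.5 kcal/mol reaction energy in electronic energy between the separate, relaxed molecules of the two sides at M06-2X/def2-TZVP//B3LYP-D3(BJ)/def2-SVP in the gas phase. The climb to the saddle point is a 73.4 kcal/mol barrier in electronic energy above the separated molecules at M06-2X/def2-TZVP//B3LYP-D3(BJ)/def2-SVP in the gas phase. The blind forecast of 44.0 kcal/mol for the barrier in electronic energy above the separated molecules at M06-2X/def2-TZVP//B3LYP-D3(BJ)/def2-SVP in the gas phase came out 29.4 kcal/mol too low.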